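`C[C:2]1=[C:7](c2ccncc2)[CH2:3][C:1](=[O:9])[CH2:8]1>>C[C:2]([C:7](c1ccncc1)=[CH2:3])=[CH2:8].[C-:1]#[O+:9]`

`C[C:2]1=[C:7](C(F)(F)F)[CH2:3][C:1](=[O:9])[CH2:8]1>>C[C:2]([C:7](C(F)(F)F)=[CH2:3])=[CH2:8].[C-:1]#[O+:9]`

The two reactions shown share their class: either one, taken from left to right as drawn, is a cheletropic loss of carbon monoxide from a cyclic ketone to a diene.

Same in both: the left-hand side is one molecule, a five-membered cyclic ketone with one double bond in the ring and a methyl group on that double bond. The right-hand side is two molecules, an open-chain diene and carbon monoxide. The bond changes are the same too, so one note covers both members. C3-C1 and C8-C1 break, and C1 with O9 makes up the carbon monoxide. C1-O9, double on the left, is a triple bond on the right. C3-C7 rises to a double bond, and C2-C8 rises to a double bond. C7-C2 drops to a single bond. The four-carbon chain of the diene is C3, C7, C2, C8, with C3 and C8 as its methylene ends.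

The one change between the members is the group on C7: a pyridine ring bonded through the carbon opposite its nitrogen in the 4-pyridyl member, a trifluoromethyl group in the trifluoromethyl member. On both sides the group sits directly on C7, an atom whose own bonds change. On the left, C7 is next to C3, which is bonded to C1. On the right, C7 is an inner carbon of the diene, next to the methylene end C3.

Only the level changes; the reaction energies stay electronic and in the gas phase; both reaction energies are defined alike: the difference between the separate, relaxed molecules of the two sides, with the left-hand side subtracted; lower means further towards the negative; at 1.0 kcal/mol or less apart, two reaction energies are too close to call; the four numbers rest on the structures optimised at B3LYP-D3(BJ)/def2-SVP.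

Taken at M06-2X/def2-TZVP, the reaction energy is 25.4 kcal/mol in the 4-pyridyl member's case and 24.3 kcal/mol in the trifluoromethyl member's; the trifluoromethyl member's reaction energy is the lower of the two, by 1.1 kcal/mol.

At ωB97M-V/def2-TZVP the reaction energy of the 4-pyridyl member is 26.6 kcal/mol and that of the trifluoromethyl member 26.4 kcal/mol; neither is named as the lower, since 0.2 kcal/mol is too close to call.

The difference, the trifluoromethyl member's reaction energy less the 4-pyridyl member's, is what a formal exchange would cost or give: the trifluoromethyl member's reaction forwards together with the 4-pyridyl member's backwards.

The 4-pyridyl member's reaction energy shifts by +1.2 kcal/mol between M06-2X/def2-TZVP and ωB97M-V/def2-TZVP; the trifluoromethyl member's shifts by +2.1 kcal/mol; the difference was -1.1 kcal/mol and becomes -0.2 kcal/mol: a change of 0.9 kcal/mol.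

For this class the count runs over 320 pairs, which draw on 264 reactions: the median shift of a reaction energy is 1.8 kcal/mol in size, the median change of a difference 0.3 kcal/mol; eight in ten differences change by 0.5 kcal/mol or less; for the 173 pairs that can be ranked at M06-2X/def2-TZVP, the ranking at ωB97M-V/def2-TZVP is the same in 154, reversed in none and too close to call in 19; this pair was itself counted.

For a pair of the class that was not counted, the difference at ωB97M-V/def2-TZVP can be put equal to the one at M06-2X/def2-TZVP, a rule that is off by 0.5 kcal/mol or less eight times out of ten; of the 173 ranked pairs the ranking survives in 154; one reaction energy alone shifts by 1.8 kcal/mol in the median, at least double the 0.3 kcal/mol of a difference; the 0.5 kcal/mol reflects how the differences scatter, not how accurate either level is.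

This pair's own difference changes by 0.9 kcal/mol between the two settings, outside the rule's 0.5 kcal/mol; the trifluoromethyl member lies lower at M06-2X/def2-TZVP, while at ωB97M-V/def2-TZVP no lower member can be named.

How often such an estimate holds was counted on some computed cases of the class; for further cases it may hold less often.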